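How much does the barrier of this step depend on the level of theory?

Good question, and the place to begin is the structures themselves. Here is the reaction as drawn: `CC[c:9]1o[cH:8][cH:5][cH:7]1.FC(F)[CH:6]=[O:3]>>CC[C@:9]12O[C@H:8]([CH:5]=[CH:7]1)[O:3][C@H:6]2C(F)F`. On the left stands a five-membered ring with one oxygen, and the two carbons next to that oxygen are C9 and C8. C9 carries the ethyl group, while C8 carries a hydrogen alone. The other partner is an aldehyde: C6 is double-bonded to O3 and carries a hydrogen and the difluoromethyl group. Compare the two sides and you can see that two bonds form, C9-C6 and C8-O3. The ring oxygen stays bonded to both C9 and C8. C6-O3 drops to a single bond, C9-C7 and C5-C8 drop to single bonds, and C7-C5 rises to a double bond.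

As drawn, from left to right, this step is a hetero-Diels-Alder reaction of a diene with a heterodienophile.

At the saddle point the reacting atoms form a ring of six atoms, and the transition state is exo. The saddle point and the minima on both sides were optimised at B3LYP-D3(BJ)/def2-SVP, and each other level here is a single point on those geometries. Two questions are open: what does going to each other level do to the barrier, and what does the barrier come to at each?

The setting, unless another is named: electronic energy, B3LYP-D3(BJ)/def2-SVP, the gas phase, with a barrier measured from the separated molecules. Begin with the dispersion term itself: at B3LYP-D3(BJ)/def2-SVP, in electronic energy, the D3(BJ) dispersion term lowers the barrier, counted from the separated molecules, by 7.3 kcal/mol. Next in line, in electronic energy in the gas phase, the change from B3LYP-D3(BJ)/def2-SVP to M06-2X/6-31G(d)//B3LYP-D3(BJ)/def2-SVP lowers the barrier, counted from the separated molecules, by 1.1 kcal/mol. Then comes a new basis set with that same functional name: in electronic energy in the gas phase, the change from B3LYP-D3(BJ)/def2-SVP to M06-2X/def2-TZVP//B3LYP-D3(BJ)/def2-SVP raises the barrier, counted from the separated molecules, by 3.3 kcal/mol. Last comes a third functional: in electronic energy in the gas phase, the change from B3LYP-D3(BJ)/def2-SVP to PBE0-D3(BJ)/def2-TZVP//B3LYP-D3(BJ)/def2-SVP moves the barrier, counted from the separated molecules, by 0.2 kcal/mol: the two values count as about the same.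

With those shifts in hand, what does each barrier come to, in the same order? Level after level on the same structures (the saddle point and the minima on both sides, from B3LYP-D3(BJ)/def2-SVP), the barrier in electronic energy above the separated molecules in the gas phase reads 16.1 kcal/mol at B3LYP-D3(BJ)/def2-SVP, 23.4 kcal/mol at B3LYP/def2-SVP, 15.0 kcal/mol at M06-2X/6-31G(d), 19.4 kcal/mol at M06-2X/def2-TZVP and 16.3 kcal/mol at PBE0-D3(BJ)/def2-TZVP.

Now the reaction energies, in that order of levels once again. The step comes with a -2.1 kcal/mol reaction energy in electronic energy between the separate, relaxed molecules of the two sides at B3LYP-D3(BJ)/def2-SVP in the gas phase. Next stands a 5.4 kcal/mol reaction energy in electronic energy between the separate, relaxed molecules of the two sides at B3LYP/def2-SVP//B3LYP-D3(BJ)/def2-SVP in the gas phase. Then come a -10.1 kcal/mol reaction energy in electronic energy between the separate, relaxed molecules of the two sides at M06-2X/6-31G(d)//B3LYP-D3(BJ)/def2-SVP in the gas phase and a -4.3 kcal/mol reaction energy in electronic energy between the separate, relaxed molecules of the two sides at M06-2X/def2-TZVP//B3LYP-D3(BJ)/def2-SVP in the gas phase. Closing the series is a -5.5 kcal/mol reaction energy in electronic energy between the separate, relaxed molecules of the two sides at PBE0-D3(BJ)/def2-TZVP//B3LYP-D3(BJ)/def2-SVP in the gas phase.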